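`CC/[CH:2]=[N+:6](/C)[CH2-:8].c1coc([C:4]#[CH:3])c1`

For the step drawn below, which bonds change, how high is the barrier, and where along the path does the transition state lie?

The ring in which the bonds change has five atoms: C2, N6 and C8 of the one partner, C3 and C4 of the other. The reaction as drawn is `CC/[CH:2]=[N+:6](/C)[CH2-:8].c1coc([C:4]#[CH:3])c1>>CC[C@@H:2]1[N:6](C)[CH2:8][CH:3]=[C:4]1c1ccco1`. As drawn, from left to right, this step is a 1,3-dipolar cycloaddition of an azomethine ylide to an alkyne.

In the three-atom partner, C2 carries an ethyl group and a hydrogen and is double-bonded to N6. N6 holds a methyl group and the formal positive charge, and C8 is a methylene end with the formal negative charge. In the other partner, C3 is the terminal alkyne carbon with its hydrogen, and C4, triple-bonded to it, carries the furan ring through the ring carbon next to oxygen. Two bonds form, C2-C4 and C8-C3, and these two close the ring. In the drawn product, C2-N6 drops to a single bond, and C4-C3 is drawn as a double bond. N6 is a neutral amine nitrogen bonded to C2, C8 and its methyl group, and C8 has lost its formal charge. The ethyl group stays on C2, the furan ring stays on C4, and C3 keeps its hydrogen. C2 is a stereocentre in the product as drawn.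

The path can now be followed through its energies and bond orders. Unless something else is named, barriers are counted from the complex of the two partners and given in electronic energy, in the gas phase, at B3LYP-D3(BJ)/def2-SVP. The bond orders are of Wiberg's kind, in the IAO basis and the charges are IAO charges.

The atoms to watch are C2 and C4 on one side of the ring, and C8 and C3 on the other: the point at 1% of the stretch of the path in which the bonds change has an electronic energy at B3LYP-D3(BJ)/def2-SVP in the gas phase of 1.6 kcal/mol above the complex of the two partners, with 2.83 Å for C2-C4 (bond order 0.06), 2.74 Å for C8-C3 (0.10).

Where does the transition state lie? The transition state is reached at 21% of the stretch of the path in which the bonds change.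

How high is the barrier? The calculation gives a 3.0 kcal/mol barrier at B3LYP-D3(BJ)/def2-SVP in the gas phase, in electronic energy, above the complex of the two partners. Beside it stands a 4.3 kcal/mol barrier at ωB97M-V/def2-TZVP//B3LYP-D3(BJ)/def2-SVP in the gas phase, in electronic energy, above the complex of the two partners.

Is the transition state early or late? Early or late is judged here by the bond orders: on average the two forming bonds have come 17% of their way at the transition state (early under 40%, late over 60%), which makes it early; the place on the way, in per cent of the stretch, is a second measure. The path has a single stage.

Turn then to C2-C4 and C8-C3, where the point at 98% of the stretch of the path in which the bonds change has an electronic energy at B3LYP-D3(BJ)/def2-SVP in the gas phase of 59.7 kcal/mol below the complex of the two partners, with 1.60 Å for C2-C4 (bond order 0.92), 1.54 Å for C8-C3 (1.00).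

The path goes on beyond the point at 98% of that stretch: the energy there is still 19.1 kcal/mol above the minimum at the product end of the path. For the whole step, the calculation finds a -78.8 kcal/mol reaction energy at B3LYP-D3(BJ)/def2-SVP in the gas phase, in electronic energy, between the minima at the two ends of the path.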